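Let us start at the reactant end of the path, with the two molecules as you see them drawn: `C[C:4]#[N:3].C=C[C:9](C)([NH2:1])[CH3:6]>>C[C:4](=[NH:3])[CH3:6].[H]/[N:1]=[C:9](\C)C=C`. On the left you have acetonitrile, `CC#N`, and the amine `C=CC(C)(C)N`.

What can you read off the labels? C4 is the nitrile carbon: it is triple-bonded to N3 and carries one methyl group. C9 has four neighbours: a vinyl group, a methyl group, the nitrogen N1, and a second methyl group whose carbon is C6. N1 holds two hydrogens, and one of them is H1.

Now look at the right side, where two molecules stand. In `C[C:4]([CH3:6])=[NH:3]`, C4 carries two methyl groups and a double bond to N3, and N3 holds the former H1. In `[H]/[N:1]=[C:9](\C)C=C`, C9 keeps its vinyl and methyl groups and is double-bonded to N1, which keeps one hydrogen. So C6 has moved from C9 to C4, and H1 has moved from N1 to N3. Two bonds form, C4-C6 and N3-H1, and two break, C6-C9 and H1-N1. Walk around the atoms involved: C4, N3, H1, N1, C9, C6. The calculation's transition state has this ring of six atoms.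

What is still open? Where along the path does the transition state lie? Do these bonds change together, or one after the other? And how high is the barrier?

We need two conventions to follow the path. Unless something else is named, an energy here is an electronic energy at B3LYP-D3(BJ)/def2-SVP in the gas phase, and a barrier is counted from the complex of the two partners. Bond orders are Wiberg bond orders in the IAO basis and charges are IAO charges.

Four bonds carry the story: C4-C6 and N3-H1, which form, and C6-C9 and H1-N1, which break. Put your finger on those four in the ring. In the calculation, at 2% of the stretch of the path in which the bonds change the electronic energy at B3LYP-D3(BJ)/def2-SVP in the gas phase is 28.9 kcal/mol above the complex of the two partners, with C4-C6 at 2.74 Å (bond order 0.01), N3-H1 at 1.86 Å (0.07), C6-C9 at 1.81 Å (0.87), H1-N1 at 1.02 Å (0.86).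

Keep watching the same four bonds, and ask where the top of the climb comes. The transition state lies at 60% of the stretch of the path in which the bonds change, and judged by how far the bond changes have come, the transition state is early. Now look at the computed ring at that place. At 60% of the stretch of the path in which the bonds change the electronic energy at B3LYP-D3(BJ)/def2-SVP in the gas phase is 70.4 kcal/mol above the complex of the two partners, with C4-C6 at 2.15 Å (bond order 0.39), N3-H1 at 1.61 Å (0.18), C6-C9 at 2.48 Å (0.28), H1-N1 at 1.07 Å (0.71). As a barrier, this saddle point comes out as a 70.4 kcal/mol barrier in electronic energy above the complex of the two partners at B3LYP-D3(BJ)/def2-SVP in the gas phase. Beside it stands an 82.1 kcal/mol barrier in electronic energy above the complex of the two partners at ωB97M-V/def2-TZVP//B3LYP-D3(BJ)/def2-SVP in the gas phase.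

Now for the sequence. Which bond moves ahead of the others? Along the path C6-C9 changes before C4-C6, and along the path C6-C9 changes before N3-H1. And what about the two bonds to H1, the one it leaves and the one it gains? Along the path H1-N1 lags behind C6-C9, and along the path H1-N1 and N3-H1 change together.

Go on past the saddle point now, to the far side of the stretch, and check the ring one more time. On the calculated path, at 99% of the stretch of the path in which the bonds change the electronic energy at B3LYP-D3(BJ)/def2-SVP in the gas phase is 28.7 kcal/mol above the complex of the two partners, with C4-C6 at 1.68 Å (bond order 0.94), N3-H1 at 1.02 Å (0.82), C6-C9 at 2.68 Å (0.01), H1-N1 at 1.74 Å (0.10). The point at 99% of that stretch is not the path's end: its energy stands 24.6 kcal/mol above the minimum at the product end of the path. The step carries a 4.1 kcal/mol reaction energy in electronic energy between the minima at the two ends of the path at B3LYP-D3(BJ)/def2-SVP in the gas phase.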